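`O=c1o[cH:1][c:4](C(F)(F)F)[cH:8][cH:2]1.[CH:9]#[CH:7]>>O=C1O[C@@H:1]2[C:4](C(F)(F)F)=[CH:8][C@H:2]1[CH:9]=[CH:7]2`

`O=c1o[cH:1][c:4](C(F)(F)F)[cH:8][cH:2]1.CS[C:7]#[CH:9]>>CS[C:7]1=[CH:9][C@H:2]2C(=O)O[C@@H:1]1[C:4](C(F)(F)F)=[CH:8]2`

As drawn, from left to right, either reaction is a Diels-Alder reaction of a 2-pyrone with an alkyne.

The pyrone is common to the hydrogen member and the methylthio member. It is a six-membered ring of five carbons and one oxygen, with a carbonyl group on a carbon beside the ring oxygen. Going round from that oxygen, the ring runs through C1, C4, C8 and C2 and returns to the carbonyl carbon. C1, C8 and C2 each bear a hydrogen. C4 bears the trifluoromethyl group and stands next to C1, one of the two ring atoms that take up a new bond. The alkyne supplies C9 and C7, joined by a triple bond. In both members C2-C9 forms and C1-C7 forms, and no bond breaks as drawn. Within the ring, C8-C4 rises to a double bond, while C2-C8 and C4-C1 each drop to a single bond. C9-C7 passes from a triple to a double bond. The one change between the members is the group on C7, an atom that gains a bond: the hydrogen member has a hydrogen there, and the methylthio member has a methylthio group, its sulfur bonded directly to C7. C9 carries a hydrogen in both. Each product is a bridged bicyclic lactone: C1 and C2 are the bridgeheads, linked by the ring oxygen and the carbonyl carbon, by C4 and C8, and by C7 and C9.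

The two barriers have the same kind of zero: the separated molecules; two barriers that lie 1.0 kcal/mol or less apart count as too close to call; the barriers are given in electronic energy, all of them at B3LYP-D3(BJ)/def2-SVP; one set of geometries, from the gas phase, serves both media.

In the gas phase the calculation gives 18.4 kcal/mol for the hydrogen member and 15.8 kcal/mol for the methylthio member; the gap is 2.6 kcal/mol, and the lower barrier is the methylthio member's.

The barriers in a conductor-like polarizable continuum model of toluene are 18.8 kcal/mol for the hydrogen member and 16.4 kcal/mol for the methylthio member; the methylthio member's is the lower by 2.4 kcal/mol.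

Going from the gas phase to the conductor-like model of toluene, the barrier of the hydrogen member moves by +0.4 kcal/mol, that of the methylthio member by +0.6 kcal/mol: the gap (the methylthio member's barrier less the hydrogen member's) goes from -2.6 kcal/mol to -2.4 kcal/mol and so moves by 0.2 kcal/mol.

For the 533 pairs counted in this class, which 315 reactions make up, by size, the median move is 0.7 kcal/mol for a barrier and 0.2 kcal/mol for a gap, and eight gaps of ten move by 0.5 kcal/mol or less; the order that is called in the gas phase, in 344 pairs, stands in the conductor-like model of toluene in 320, is turned round in none and is too close to call in 24; the count takes in this pair too.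

Where a further pair of the class comes in, the estimate of the gap in the conductor-like model of toluene is the gap in the gas phase, to within 0.5 kcal/mol in eight cases of ten; a single barrier is another matter: its median move, 0.7 kcal/mol, is at least twice the gap's, 0.2 kcal/mol; the 0.5 kcal/mol comes from the spread of the gaps' moves and says nothing of the error of the continuum model.

This pair's own move of the gap, 0.2 kcal/mol, lies within the 0.5 kcal/mol that covers eight cases of ten; the order of the two holds, with the methylthio member the lower in the gas phase as in the conductor-like model of toluene.

How often such an estimate holds was counted on some computed cases of the class; for further cases it may hold less often.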